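`N[C:9](N)=[CH2:4].C=[C:5](C)[NH2:6]`

Notes to self on this one. C9 carries two amino groups and a double bond to the methylene carbon C4. C5 carries a methyl group, the amino nitrogen N6 and a double bond to its own methylene end. Drawn out, the step is `N[C:9](N)=[CH2:4].C=[C:5](C)[NH2:6]>>C=[C:5](C)[CH2:4][C:9](N)(N)[NH2:6]`. C5-C4 forms, N6-C9 forms and C5-N6 breaks, while C9-C4 drops to a single bond. The double bond at C5 stays in place on both sides of the arrow, and C9 ends up with three amino groups. C4, C5, N6 and C9 make a ring of four atoms at the transition state.

From the structures one would expect a four-centre exchange to be badly set up for concerted orbital overlap. The forecaster reasoned that the two amino groups on C9 would soften this by letting the path lean on charge separation. It pictured C4 pushing into C5 as the opening move, with N6 swinging onto C9 only afterwards. The forecaster argued that C9 would not be electrophilic until the new carbon-carbon bond had drawn the pi electrons away. It concluded that a single saddle would govern a path of two successive events. It judged that the transition state would sit in the middle of the coordinate, with much of the C5-N6 cleavage done and the remaining reorganisation still to come. The forecaster assumed that no solvent would be there to stabilise the developing ion pair, and that this would keep the barrier up despite the amino groups.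

Conventions for what comes next: the level is B3LYP-D3(BJ)/def2-SVP in the gas phase and the energies are given in electronic energy, unless something else is named; a barrier is counted from the complex of the two partners. Also, bond orders are Wiberg bond orders in the IAO basis and charges are IAO charges.

The bonds to watch are C5-C4, N6-C9 and C5-N6. 50% into the stretch of the path in which the bonds change, the electronic energy at B3LYP-D3(BJ)/def2-SVP in the gas phase stands at 62.8 kcal/mol above the complex of the two partners; C5-C4 is 1.60 Å long (bond order 0.87), N6-C9 is 2.30 Å long (0.17), C5-N6 is 1.59 Å long (0.81).

Where does the transition state lie? The transition state lies at 57% of the stretch of the path in which the bonds change. At the transition state, C5-C4 is further along than N6-C9, and at the transition state, C5-N6 is less advanced than C5-C4. The calculation gives a barrier in electronic energy above the complex of the two partners at B3LYP-D3(BJ)/def2-SVP in the gas phase that comes to 64.4 kcal/mol. Right beside it stands a barrier in electronic energy above the complex of the two partners at ωB97M-V/def2-TZVP//B3LYP-D3(BJ)/def2-SVP in the gas phase that comes to 64.3 kcal/mol. On the height of the saddle, the blind forecast of 42.0 kcal/mol for the barrier in electronic energy above the complex of the two partners at B3LYP-D3(BJ)/def2-SVP in the gas phase was 22.4 kcal/mol too low. The blind forecast that the transition state would be central holds: judged by how far the bond changes have come, the transition state is central.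

Do C5-C4 and N6-C9 change together or one after the other? The forecast that C5-C4 would change before N6-C9 along the path holds: along the path C5-C4 changes before N6-C9. C5-C4 is half changed at 24% of the stretch of the path in which the bonds change, and N6-C9 is half changed at 70% of that stretch. C5-N6 is half changed at 62% of that stretch; along the path C5-N6 lags behind C5-C4.

How many stages does the path have? The blind forecast that the path would run in two stages does not hold: the path has a single stage.

Now N6 again, between C9 and C5. 74% into the stretch of the path in which the bonds change, the electronic energy at B3LYP-D3(BJ)/def2-SVP in the gas phase stands at 53.6 kcal/mol above the complex of the two partners; C5-C4 is 1.53 Å long (bond order 0.98), N6-C9 is 1.98 Å long (0.55), C5-N6 is 1.95 Å long (0.32). The point at 74% of that stretch is not the path's end: its energy stands 55.9 kcal/mol above the minimum at the product end of the path. The calculation gives a reaction energy in electronic energy between the minima at the two ends of the path at B3LYP-D3(BJ)/def2-SVP in the gas phase that comes to -2.3 kcal/mol.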